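`CC/[CH:4]=[CH:1]/[C:5](C)=[N+:9]=[N-:6]`

What has to be made and broken among C4, C1, C5, N9 and N6 in `CC/[CH:4]=[CH:1]/[C:5](C)=[N+:9]=[N-:6]>>CC[C@H:4]1[CH:1]=[C:5](C)[N:9]=[N:6]1`? The step drawn here, read from left to right, is a 1,5-electrocyclisation of a vinyldiazo compound to a 3H-pyrazole. The starting material is an open chain. C4 carries an ethyl group and one hydrogen and is doubly bonded to C1, which carries one hydrogen and has a single bond to C5. C5 carries a methyl group and is double-bonded to N9 of the diazo unit, with the formal plus charge on N9 and the formal minus charge on N6. The bond to make is C4-N6, joining the ethyl-bearing carbon to the terminal nitrogen. No bond breaks as drawn. C4-C1 drops to a single bond, C1-C5 rises to a double bond, and C5-N9 drops to a single bond. The product has a new five-membered ring with no formal charges, and C4 is now a stereocentre bearing ethyl, hydrogen and N6. On geometries from B3LYP-D3(BJ)/def2-SVP throughout: electronic energies in the gas phase, with barriers from the reactant at its lowest located minimum. This step's barrier reads 25.5 kcal/mol at B3LYP-D3(BJ)/def2-SVP and 25.3 kcal/mol at B3LYP-D3(BJ)/def2-TZVP, a move by -0.2 kcal/mol. The moves of 99 steps computed alike in its class have the median +0.1 kcal/mol; between -0.5 kcal/mol and +0.4 kcal/mol fall eight of ten moves: this step lies inside that span. At +0.1 kcal/mol the class's median move adds little, so the allowance matters most; the B3LYP-D3(BJ)/def2-TZVP barrier of a next step computed alike is estimated from its B3LYP-D3(BJ)/def2-SVP barrier by adding the class's median, and 0.6 kcal/mol is the allowance: among the steps counted the allowance covered eight of ten or more. The bare distance between this step's two barriers is 0.2 kcal/mol; counting the median in, the sum is 25.6 kcal/mol, the distance 0.3 kcal/mol: within the allowance; for this one step adding the median widens the miss. None of the 99 steps counted is this step.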